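In `C[C:7](=O)[CH2:5][NH:3][NH:2]C>>C/[N:2]=[NH+:3]/[CH2-:5].C[CH:7]=O`, C7-H2 has to form, and C5-C7 and N2-H2 have to break. In this step a carbon-hydrogen bond forms, a carbon-carbon bond breaks, a hydrogen-nitrogen bond breaks and a nitrogen-nitrogen single bond becomes a double bond; the steps of its class, steps that start from one molecule, taken from a public data set and computed anew, all share this pattern of bonds between the same elements. The sorting looks at the changing bonds and at which of them share an atom, at nothing beyond in the molecule; the members hold up to 10 non-hydrogen atoms. The reactant `C[NH:2][NH:3][CH2:5][C:7](C)=O` is a single open-chain molecule, a hydrazine joined through a methylene group to a ketone, and it carries no formal charge on any atom. N2 bears a methyl group and H2, and it is bonded to N3. N3 bears one hydrogen and is bonded to C5, the methylene carbon. C5 is bonded to C7, the carbonyl carbon, which bears a methyl group and a doubly bonded oxygen. H2 is the one hydrogen that moves: N2-H2 breaks and C7-H2 forms, giving the carbonyl carbon a new bond to hydrogen. C5-C7 breaks, and this parts the chain into two molecules. At the saddle point the reacting atoms form a ring of five atoms: H2, N2, N3, C5 and C7. In `[CH2-:5]/[NH+:3]=[N:2]/C`, N3-N2 is a double bond, N2 bears no hydrogen, N3 bears a formal positive charge, and C5, now a terminal carbon, bears a formal negative charge. In `C[CH:7]=O`, which is acetaldehyde, C7 bears the former H2 where C5 stood. Both barriers are electronic energies in the gas phase, counted from the minimum at the reactant end of the path, on geometries from B3LYP-D3(BJ)/def2-SVP. -0.5 kcal/mol: by so much this step's barrier moves from M06-2X/def2-TZVP, 67.7 kcal/mol, to ωB97M-V/def2-TZVP, 67.2 kcal/mol. The 57 steps of its class computed alike show 0.0 kcal/mol in the median for that change, eight of ten between -0.5 kcal/mol and +0.4 kcal/mol: this step lies at the lower edge of that span. In the median the class hardly moves, by 0.0 kcal/mol: what matters is the allowance; the barrier at ωB97M-V/def2-TZVP of a next step computed alike is estimated by its barrier at M06-2X/def2-TZVP with the class's median added, give or take 0.5 kcal/mol: it held in eight of ten or more of these steps. Two distances for this step: 0.5 kcal/mol between its barriers at M06-2X/def2-TZVP and at ωB97M-V/def2-TZVP as they stand, 0.5 kcal/mol once the median is added (67.7 kcal/mol): the latter is within the allowance. This step is itself among the 57 steps counted.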